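`[CoH:5]<-1(<-[CH2:6]=[CH:4]1CNc1nn2c(nc(cc2=O)C(F)(F)F)s1)(<-[C-]#[O+])(<-[C-:1]#[O+])<-[C-:3]#[O+]`

The bonds in play all lie at the cobalt centre Co5 of this complex, drawn here from start to end: `[CoH:5]<-1(<-[CH2:6]=[CH:4]1CNc1nn2c(nc(cc2=O)C(F)(F)F)s1)(<-[C-]#[O+])(<-[C-:1]#[O+])<-[C-:3]#[O+]>>[Co:5]([C@@H:4](CNc1sc2n(c(=O)cc(C(F)(F)F)n2)n1)[CH3:6])(<-[C-:3]#[O+])(<-[C-]#[O+])<-[C-:1]#[O+]`. C6-H5 forms, and Co5-H5 and Co5-C6 pass into an agostic contact. The step is an insertion of an alkene into a cobalt-hydrogen bond that gives the branched alkyl. Arrows in the drawing mark ligand atoms that lend electrons to the metal, and neighbouring carbons with arrows are held side-on as one unit. In the starting complex Co5 bears three carbon monoxide ligands. Beside them Co5 holds H5 and, side-on, the alkene C4-C6, whose carbon C4 bears a methylene leading to an amine and a fused heterocycle with a trifluoromethyl group. The alkene starts lined up with the bond from Co5 to H5. On Co5, C1 starts opposite H5, and at the end it still stands opposite H5. Both energies and geometries were taken from OrbMol v2, which is a neural network potential; OrbMol v2 imitates ωB97M-V/def2-TZVPD, and a small network trained at that level on similar steps corrected geometries and energies alike. The complex was treated as a singlet throughout.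

The forecaster had the drawing, the kind of step, the method and a note on the starting form, and no number. The forecaster judged the hydride on cobalt small, mobile and already aligned with the alkene, and it expected little reorganisation as H5 slid onto C6 through a compact cyclic arrangement while Co5 kept its hold on C4. It reasoned that the carbon monoxide ligands left the metal electron-poor enough for an easy hydride transfer, that C1 was released from a strong opposing ligand as the hydride moved away, and that the barrier was therefore low. It judged that the branched direction added some crowding at C4, but that the side chain, electronically remote behind its methylene, raised the barrier only slightly. It reasoned that a hydrogen of the new methyl group or of the chain could lean in and partly fill the open site on the metal of the product. It expected a moderately downhill step, with strong carbon-hydrogen and metal-carbon bonds gained at the expense of the side-on hold and the metal-hydrogen bond, and with the crowding of the secondary alkyl limiting the gain. It expected an early to middling saddle point, with H5 still far from C6 and Co5-H5 stretched only modestly.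

Counting starts at the starting minimum, with gas-phase electronic energy. The computation gives a 1.8 kcal/mol barrier. The path was followed from a single starting conformer. The guess for the barrier, 5.5 kcal/mol, lay 3.7 kcal/mol too high. Counted from the start, the final form is 3.2 kcal/mol lower, and the final form has a return barrier of 5.0 kcal/mol. The forecast of -7.0 kcal/mol for end minus start came out 3.8 kcal/mol too low.

The geometry of the transfer comes next. C6-H5 runs from 1.66 Å in the transition structure to 1.21 Å after the step; for C6-H5 in the transition state the guess was 1.65 Å, 0.01 Å too short. Co5-H5 stands at 1.49 Å at the saddle, against 1.48 Å before the step and 1.64 Å after the step; on Co5-H5 in the transition structure the forecaster gave 1.50 Å, which is 0.01 Å too long. Co5-C6 is 2.20 Å before the step, 2.12 Å in the transition state and 2.14 Å after the step. Before the step C4-C6 is 1.36 Å, at the saddle point 1.40 Å, after the step 1.47 Å. Co5-C4 is 2.09 Å at the saddle point and 1.97 Å after the step. The carbonyl contacts read as follows: Co5-C3 goes from 1.79 Å before the step to 1.81 Å at the transition state and to 1.85 Å after the step, and Co5-C1 moves from 1.79 Å before the step to 1.78 Å at the saddle and to 1.74 Å after the step. In the final form Co5 holds C4 as a branched alkyl, and C6 has become a methyl group. At the end H5 and C6 are held by Co5 in an agostic contact, which the drawing leaves out.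

The electronic energies hold no zero-point energy, while a hydrogen moves in this step. One barrier of the step, forward or back, is near the method's error. Forms with the ligands rearranged were not computed. No other reactive group of the molecule was tested. Which carbon ends on cobalt was set by the drawing and not found by the calculation.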